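`CC(C)[C:10]1=[C:6](Cl)[C:1](=[O:7])[C:4](=[O:8])[O:5]1>>CC(C)[C:10]([C:6](Cl)=[C:1]=[O:7])=[O:5].[C-:4]#[O+:8]`

`Cl[C:10]1=[C:6](Cl)[C:1](=[O:7])[C:4](=[O:8])[O:5]1>>[O+:8]#[C-:4].Cl[C:10](=[O:5])[C:6](Cl)=[C:1]=[O:7]`

As drawn, from left to right, either reaction is a loss of carbon monoxide from a furan-2,3-dione to an alpha-oxoketene.

One group separates the two structures: C10 carries an isopropyl group in the isopropyl member and a chlorine atom in the chloro member. The rest of the drawing is shared. Each reactant is a five-membered ring with one oxygen atom in it. Its atoms in sequence are O5, C4, C1, C6 and C10, closing back on O5. C4 is a carbonyl carbon with O8, and C1 is a carbonyl carbon with O7. C6 bears a chlorine atom in both members and is double-bonded to C10. Two bonds break, O5-C4 and C4-C1, and no bond forms between atoms that were unconnected. C4 and O8 leave the ring as carbon monoxide, and C4-O8 rises to a triple bond. What remains is an open chain. In it, O5-C10 rises to a double bond, C6-C10 drops to a single bond, and C1-C6 rises to a double bond. C10 is now a carbonyl carbon, still holding the varied group and joined to C6, while C6, C1 and O7 make up the ketene end. C10 is an end of neither breaking bond. It is bonded to O5, an end of O5-C4, and the varied group sits on C10.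

No structure is optimised anew for either level: the geometries are those of B3LYP-D3(BJ)/def2-SVP; for either member a barrier is the height above the reactant at its lowest located minimum; electronic energy and the gas phase hold for every barrier here; which barrier is the lower is said only for gaps over 1.0 kcal/mol.

For the isopropyl member the barrier at B3LYP-D3(BJ)/def2-SVP is 30.7 kcal/mol, for the chloro member it is 21.6 kcal/mol, a gap of 9.1 kcal/mol with the chloro member as the lower.

The barriers at ωB97M-V/def2-TZVP are 31.0 kcal/mol for the isopropyl member and 22.4 kcal/mol for the chloro member, a gap of 8.6 kcal/mol with the chloro member as the lower.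

The barriers move by +0.3 kcal/mol for the isopropyl member and by +0.8 kcal/mol for the chloro member between B3LYP-D3(BJ)/def2-SVP and ωB97M-V/def2-TZVP; the gap between the two, counted as the chloro member's barrier less the isopropyl member's, changes from -9.1 kcal/mol to -8.6 kcal/mol, by 0.5 kcal/mol.

Over 345 counted pairs, made of 238 reactions of this class, a barrier's move has a median size of 0.7 kcal/mol, a gap's move one of 0.5 kcal/mol, and eight of ten gaps move by no more than 1.9 kcal/mol; the order that is called at B3LYP-D3(BJ)/def2-SVP, in 196 pairs, stands at ωB97M-V/def2-TZVP in 171, is turned round in 2 and is too close to call in 23; this pair is one of those counted.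

Turning to a further pair of the class, carry the gap over from B3LYP-D3(BJ)/def2-SVP to ωB97M-V/def2-TZVP unchanged and allow 1.9 kcal/mol, which covers eight cases of ten; a single barrier moves further, though by less than twice as much: 0.7 kcal/mol in the median against 0.5 kcal/mol; these numbers leave aside how near either level comes to the truth.

The gap of this pair moves by 0.5 kcal/mol, which lies within the 1.9 kcal/mol of eight in ten; the pair's order holds: the chloro member has the lower barrier at B3LYP-D3(BJ)/def2-SVP and at ωB97M-V/def2-TZVP.

How often such an estimate holds was counted on some computed cases of the class; for further cases it may hold less often.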